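The bonds to be made and altered in `C[c:9]1o[c:1](N)[cH:3][c:8]1N>>C[C@:9]12O[C@@:1]1(N)[CH:3]=[C:8]2N` are the new bond C1-C9 and the three ring bonds C1-C3, C8-C3 and C9-C8. Sorted by what happens to the bonds, this step stands with steps that start from one molecule, from a public data set, recomputed at one level, in which likewise a carbon-carbon bond forms, an aromatic carbon-carbon bond becomes a double bond, two aromatic carbon-carbon bonds become single bonds and two aromatic carbon-oxygen bonds become single bonds. The sorting looks at the changing bonds and at which of them share an atom, at nothing beyond in the molecule; the members hold up to 10 non-hydrogen atoms. The reactant is a furan: a five-membered ring of one oxygen and the four carbons C1, C3, C8 and C9. C9 stands next to the oxygen and bears a methyl group. C1 stands on the other side of the oxygen and bears an amino group. C8, between C9 and C3, bears the second amino group, and C3 carries the one ring hydrogen. C1 and C9 share the oxygen as a neighbour and have no bond to each other. C1-C9 forms between them. C1-C3 drops to a single bond, C9-C8 drops to a single bond, and C8-C3 rises to a double bond. The product is a bicyclic molecule with two new rings that share C1-C9: a three-membered ring of the oxygen, C1 and C9, and a four-membered ring of C1, C3, C8 and C9. C1 now bears its amino group and C9 its methyl group as saturated carbons, each drawn as a stereocentre, while C3 with its hydrogen and C8 with its amino group are the carbons of the new double bond. In this class one molecule passes through the saddle point; its barriers here are measured from the minimum at the reactant end of the path, at B3LYP-D3(BJ)/def2-SVP, gas phase, on that level's own geometries and harmonic frequencies. The energy that vibrations keep at absolute zero, the zero-point energy, differs between starting point and saddle point: that difference is added to the electronic barrier. This step's barrier is 77.0 kcal/mol in electronic energy and 74.6 kcal/mol with zero-point energy: a correction of -2.4 kcal/mol. Counted over 57 of the class's steps, the correction has a median of -2.8 kcal/mol; the middle four fifths reach from -3.2 kcal/mol to -2.1 kcal/mol; the step told here lies inside that range. An estimate for a further step of the class: its electronic barrier with 2.8 kcal/mol taken off, give or take 0.7 kcal/mol; at least four counted steps in five bear that out. What the median correction gives here, 74.2 kcal/mol, misses the computed 74.6 kcal/mol by 0.4 kcal/mol: inside the margin.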